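`Br[C:3]#[N+:5][O-:9].CC(C)/[CH:2]=[CH:6]/[N+](=O)[O-]`

A ring of five atoms to keep in view here: C3, N5 and O9 from one molecule, C2 and C6 from the other. Every bond that changes in this step lies inside that ring.

Molecule one is `Br[C:3]#[N+:5][O-:9]`, a three-atom chain with a bromine on its carbon end. C3 carries the bromine and is triple-bonded to N5. N5 carries a formal plus charge, and O9, at the other end of the chain, carries a formal minus charge.

Molecule two is `CC(C)/[CH:2]=[CH:6]/[N+](=O)[O-]`, built around the double bond C6-C2. C2 carries the isopropyl group and one hydrogen. C6 carries the nitro group and one hydrogen. As drawn, the isopropyl and nitro groups stand on opposite sides of the double bond.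

Now what happens at these atoms. Two bonds form in this step. C3-C6 is a new bond, joining the bromine-bearing carbon to the nitro-bearing alkene carbon. O9-C2 is the other new bond, joining the oxygen end of the chain to the isopropyl-bearing alkene carbon. In the same step C6-C2 drops to a single bond, and C3-N5 goes from triple to double as drawn.

The product is `CC(C)[C@@H:2]1[O:9][N:5]=[C:3](Br)[C@H:6]1[N+](=O)[O-]`, a five-membered ring that runs C2, O9, N5, C3, C6 and back to C2. The bromine stays on C3, which is now a ring carbon double-bonded to N5. The nitro group stays on C6, the ring carbon between C3 and C2. The isopropyl group stays on C2, the ring carbon bonded to O9. The formal charges on N5 and O9 are gone from the drawing, and the nitro group keeps its own. C2 and C6 each keep one hydrogen and are drawn as defined stereocentres.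

40 reactions that we have computed ourselves make up a card of this reaction's class: each, as drawn, a 1,3-dipolar cycloaddition of a nitrile oxide to an alkene, each with a path that joins its two ends; all of them pair a nitrile oxide with an (E)-1,2-disubstituted alkene, come from parent structures in which the group on the nitrile oxide's carbon and the (E) group on the beta carbon of the nitroalkene are varied, and have 10 to 12 non-hydrogen atoms in all. At ωB97M-V/def2-TZVP//B3LYP-D3(BJ)/def2-SVP in the gas phase, all energies are electronic; a barrier counts from the separated molecules. On the card the middle eight tenths of the barriers run from 8.7 kcal/mol to 15.9 kcal/mol, around a median of 12.3 kcal/mol. Tried on its own members, each left out in turn, the median of the others misses the calculated barrier by 3.2 kcal/mol on the mean; 22% of these estimates lie within two kcal/mol. This reaction's own estimate, made without it, is 12.8 kcal/mol. Its calculated barrier is 9.3 kcal/mol. Among the card's barriers this one lies inside the span that holds eight of ten. At 3.5 kcal/mol too high, the estimate's miss is about as large as the card's mean error of 3.2 kcal/mol. At the saddle point, for C3-C6 the card's middle eight tenths run from 2.09 Å to 2.25 Å, the card's estimate is 2.19 Å, the calculated length 2.27 Å; for O9-C2 the card's middle eight tenths run from 2.24 Å to 2.38 Å, the card's estimate is 2.31 Å, the calculated length 2.29 Å. As judged by how far its bonds have changed, the saddle point is early.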